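Begin with the groups on the reacting atoms, and keep this reaction in front of you as you read them: `C=[C:6]1[O:5][C:2](=O)[C@@:3]1(C)C(=O)N(C)C>>C=[C:6]=[C:3](C)C(=O)N(C)C.O=[C:2]=[O:5]`. The step drawn here, read from left to right, is a loss of carbon dioxide from a 4-alkylidene beta-lactone to an allene.

What do you see on the left? The reactant, `C=[C:6]1[O:5][C:2](=O)[C@@:3]1(C)C(=O)N(C)C`, holds a four-membered ring. Its members, in order round the ring, are C3, C2, O5 and C6. C2 carries a carbonyl oxygen outside the ring. C6 carries a methylene end through a double bond, also outside the ring. And C3? It bears a methyl group and a dimethylamide group, and it is drawn as a stereocentre.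

What stands on the right? You find two molecules, and neither has a ring. One is the allene `C=[C:6]=[C:3](C)C(=O)N(C)C`, in which C6 stands between two double bonds, one to the methylene carbon and one to C3. The other is carbon dioxide, `O=[C:2]=[O:5]`, in which C2 stands between O5 and the former carbonyl oxygen.

Which bonds are gone? C3-C2 breaks and O5-C6 breaks, and these two ring bonds share no atom. Which bonds are new in kind? C3-C6 rises to a double bond, and C2-O5 rises to a double bond.

A reaction energy is the difference between the separate, relaxed molecules of the two sides; only the level of the energy changes: the geometries are those of B3LYP-D3(BJ)/def2-SVP; electronic energies in the gas phase are used throughout. For this step the calculation gives a reaction energy of -1.4 kcal/mol at B3LYP-D3(BJ)/def2-SVP and of -8.5 kcal/mol at B3LYP-D3(BJ)/def2-TZVP: the reaction energy shifts by -7.1 kcal/mol. Within the class, over 60 counted steps, the shift has its median at -6.2 kcal/mol; -7.3 kcal/mol to -5.8 kcal/mol holds eight of ten; among those counted, this step lies inside that span. Given a further step of the class, take 6.2 kcal/mol off the value at B3LYP-D3(BJ)/def2-SVP, and the result estimates its reaction energy at B3LYP-D3(BJ)/def2-TZVP, usually to within 1.1 kcal/mol (how far the span above reaches from its median); the margin tells how well the one level can stand in for the other in this class, not how accurate either is. Worked on this step, -1.4 kcal/mol less 6.2 kcal/mol makes -7.6 kcal/mol, where B3LYP-D3(BJ)/def2-TZVP gives -8.5 kcal/mol; 0.9 kcal/mol apart, inside the margin.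

How often such an estimate holds was counted on some computed cases of the class; for further cases it may hold less often.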